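`CC(=O)[N-:3][N+:1](C)=[CH2:5].N#CC[C:4]#[CH:7]>>CC(=O)[N:3]1[N:1](C)[CH2:5][C:4](CC#N)=[CH:7]1`

`CC(=O)[N-:3][N+:1](C)=[CH2:5].Brc1ccc([C:4]#[CH:7])cc1>>CC(=O)[N:3]1[N:1](C)[CH2:5][C:4](c2ccc(Br)cc2)=[CH:7]1`

One class holds both reactions shown: taken from left to right as drawn, either one is a 1,3-dipolar cycloaddition of an azomethine imine to an alkyne.

Swap one group on the alkyne and you have the other reaction: C4 carries a cyanomethyl group in the cyanomethyl member and a 4-bromophenyl group in the 4-bromophenyl member. The left-hand side of each reaction holds two molecules. One is the same in both: an azomethine imine in which the methylene carbon C5 is double-bonded to the positively charged N1, which also bears a methyl group, and the negatively charged N3 bears an acetyl group. The other is a terminal alkyne, with C4 triple-bonded to C7 and a hydrogen on C7. The right-hand side of each reaction holds one molecule, a five-membered ring made of N3, N1, C5, C4 and C7, with the formal charges gone. Two bonds form: C5-C4 and N3-C7. No bond disappears entirely: C5-N1 drops to a single bond, and C4-C7, triple on the left, is a double bond on the right. The changed group sits directly on C4, an atom whose bonds change: on the alkyne carbon on the left, and on the ring carbon between C5 and C7 on the right. In the cyanomethyl member, the cyano group is further off, with a methylene carbon between it and C4. In the 4-bromophenyl member, a benzene ring is joined to C4 through one of its carbons, and the bromine is further off, on the ring carbon opposite that one.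

Neither the kind of energy nor the medium changes: each number is an electronic reaction energy in the gas phase; both reaction energies are defined alike: the difference between the separate, relaxed molecules of the two sides, with the left-hand side subtracted; two reaction energies within 1.0 kcal/mol of each other are too close to call; otherwise the more negative one is named as the lower; reactants and products keep the structures optimised at B3LYP-D3(BJ)/def2-SVP, at whichever level their energy is computed.

The reaction energies at B3LYP-D3(BJ)/def2-SVP are -67.9 kcal/mol (the cyanomethyl member) and -66.3 kcal/mol (the 4-bromophenyl member); the two differ by 1.6 kcal/mol, with the cyanomethyl member the lower.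

The cyanomethyl member's reaction energy at B3LYP-D3(BJ)/def2-TZVP amounts to -59.9 kcal/mol, the 4-bromophenyl member's to -57.8 kcal/mol; the cyanomethyl member's reaction energy is the lower of the two, by 2.1 kcal/mol.

The difference, the 4-bromophenyl member's reaction energy less the cyanomethyl member's, is what a formal exchange would cost or give: the 4-bromophenyl member's reaction forwards together with the cyanomethyl member's backwards.

Between B3LYP-D3(BJ)/def2-SVP and B3LYP-D3(BJ)/def2-TZVP the shifts in reaction energy are +8.0 kcal/mol for the cyanomethyl member, +8.5 kcal/mol for the 4-bromophenyl member; the difference was +1.6 kcal/mol and becomes +2.1 kcal/mol: a change of 0.5 kcal/mol.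

For 263 counted pairs from 257 reactions of the class, one reaction energy shifts by 9.1 kcal/mol and a pair's difference by 0.4 kcal/mol (median sizes); in eight pairs out of ten the difference changes by 0.8 kcal/mol at most; ranking is possible at B3LYP-D3(BJ)/def2-SVP for 197 pairs: at B3LYP-D3(BJ)/def2-TZVP the ranking comes out the same in 189, opposite in none, too close to call in 8; the pairs counted for the class include this pair.

For one more pair from the class, carry the difference at B3LYP-D3(BJ)/def2-SVP over unchanged; eight times out of ten the difference at B3LYP-D3(BJ)/def2-TZVP lies within 0.8 kcal/mol of that; the ranking is kept in 189 of 197 ranked pairs; a difference changes by 0.4 kcal/mol in the median, a reaction energy on its own shifts by 9.1 kcal/mol: at least twice as much; agreement between the two settings is counted; the accuracy of either level is a separate matter.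

For this pair the rule is off by 0.5 kcal/mol, a miss within the 0.8 kcal/mol that covers eight pairs in ten; at B3LYP-D3(BJ)/def2-SVP as at B3LYP-D3(BJ)/def2-TZVP, the lower reaction energy belongs to the cyanomethyl member.

How often such an estimate holds was counted on some computed cases of the class; for further cases it may hold less often.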